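A: Take `C/[C:4]([CH3:1])=[CH:5]/[CH:8]=[N:6]/c1ccco1>>C[C:4](=[CH2:1])/[CH:5]=[CH:8]\[NH:6]c1ccco1`. On the left, C4 carries two methyl groups, one of them built on C1, and C4 is double-bonded to C5. C5 is joined to C8, C8 is double-bonded to N6, and N6 bears the furan ring through the ring carbon next to oxygen.

B: And on the right?

A: C1 is now a methylene end, and N6 holds the former H1 beside the furan ring. The second methyl group on C4 stays untouched.

B: Which bonds must change?

A: The H1-C1 bond breaks and the H1-N6 bond forms. C1-C4 rises to a double bond, C4-C5 drops to a single bond, C5-C8 rises to a double bond and C8-N6 drops to a single bond.

B: What kind of step is it?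

A: As drawn, from left to right, this step is a [1,5] sigmatropic shift of hydrogen from a methyl group, cis to the imine carbon and facing the lone pair of nitrogen, to the nitrogen of a 1-azadiene, giving a dienamine.

B: How hard would it look from the structures alone?

A: The forecaster mistook the methyl group, which is allylic, for an unactivated one, and thought it would part with its hydrogen at a cost. It reasoned that the chain would also have to coil into a planar arrangement. The forecaster argued that the lone pair and electronegativity of a nitrogen end should ease the shift somewhat.

B: And the end point?

A: The forecaster judged that turning an imine into an enamine would normally cost energy. Giving up alkene substitution should cost a little more. The new conjugation should return part of that. The forecaster concluded that the product would lie above the reactant.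

B: Now the calculation. How high is the climb?

A: Energies are given in electronic energy at ωB97M-V/def2-TZVP//B3LYP-D3(BJ)/def2-SVP in the gas phase and a barrier is counted from the reactant at its lowest located minimum, unless something else is named. The saddle point stands at a 32.6 kcal/mol barrier above the reactant at its lowest located minimum, in electronic energy at ωB97M-V/def2-TZVP//B3LYP-D3(BJ)/def2-SVP in the gas phase. The blind forecast of 33.0 kcal/mol for the barrier in electronic energy above the reactant at its lowest located minimum at ωB97M-V/def2-TZVP//B3LYP-D3(BJ)/def2-SVP in the gas phase lies 0.4 kcal/mol over the calculated value and counts as a hit.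

B: What happens on the same geometries with other levels?

A: The barrier in electronic energy above the reactant at its lowest located minimum in the gas phase, always with the saddle point and the minima on both sides as optimised at B3LYP-D3(BJ)/def2-SVP, comes to 29.7 kcal/mol at B3LYP-D3(BJ)/def2-SVP, 32.1 kcal/mol at B3LYP-D3(BJ)/def2-TZVP, 30.1 kcal/mol at ωB97X-D/def2-SVP, 32.6 kcal/mol at ωB97X-D/def2-TZVP and 32.6 kcal/mol at ωB97M-V/def2-TZVP.

B: Take them one at a time. What does the first comparison give?

A: Set against B3LYP-D3(BJ)/def2-SVP, B3LYP-D3(BJ)/def2-TZVP//B3LYP-D3(BJ)/def2-SVP raises the barrier, counted from the reactant at its lowest located minimum, by 2.4 kcal/mol; both barriers are in electronic energy in the gas phase.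

B: The next?

A: Set against B3LYP-D3(BJ)/def2-SVP, ωB97X-D/def2-SVP//B3LYP-D3(BJ)/def2-SVP moves the barrier, counted from the reactant at its lowest located minimum, by 0.4 kcal/mol: the two values count as about the same; both barriers are in electronic energy in the gas phase.

B: And the last?

A: Set against B3LYP-D3(BJ)/def2-SVP, ωB97X-D/def2-TZVP//B3LYP-D3(BJ)/def2-SVP raises the barrier, counted from the reactant at its lowest located minimum, by 2.9 kcal/mol; both barriers are in electronic energy in the gas phase.

B: Where does the step lead?

A: The path ends with a 5.7 kcal/mol reaction energy between the minima at the two ends of the path, in electronic energy at ωB97M-V/def2-TZVP//B3LYP-D3(BJ)/def2-SVP in the gas phase. The geometry's own level gives a 7.2 kcal/mol reaction energy between the minima at the two ends of the path, in electronic energy at B3LYP-D3(BJ)/def2-SVP in the gas phase. Beside these stands a 7.6 kcal/mol reaction energy between the reactant and the product, each at its lowest located minimum, in electronic energy at ωB97M-V/def2-TZVP//B3LYP-D3(BJ)/def2-SVP in the gas phase. The blind forecast of 4.0 kcal/mol for the reaction energy in electronic energy between the reactant and the product, each at its lowest located minimum at ωB97M-V/def2-TZVP//B3LYP-D3(BJ)/def2-SVP in the gas phase lies 3.6 kcal/mol under the calculated value.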